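`CO[C:4](C)=[C:3]=O.c1csc([CH:7]=[O:8])c1`

Two bonds have to be made here: C4-C7 forms and C3-O8 forms. Two others lose order: C4-C3 drops to a single bond, and C7-O8 drops to a single bond as well.

Now see where those atoms sit. In the ketene `CO[C:4](C)=[C:3]=O`, C4 carries a methoxy group and a methyl group and is doubly bonded to C3, and C3 is doubly bonded to its own oxygen. In the aldehyde `[O:8]=[CH:7]c1cccs1`, C7 carries a hydrogen and the thiophene ring and is doubly bonded to O8. With the labels in place, the whole reaction is `CO[C:4](C)=[C:3]=O.c1csc([CH:7]=[O:8])c1>>CO[C@@:4]1(C)[C:3](=O)[O:8][C@@H:7]1c1cccs1`.

What do you get? The product `CO[C@@:4]1(C)[C:3](=O)[O:8][C@@H:7]1c1cccs1` holds a four-membered ring. Read round that ring and you meet C3, C4, C7 and O8. C3 keeps its own oxygen as a carbonyl group, C4 keeps the methoxy and methyl groups, and C7 keeps the thiophene ring.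

So you have three things to find out. How high is the barrier? Where on the path does the transition state lie? And do the two new bonds change together, or one after the other?

Let us fix our terms. The level is B3LYP-D3(BJ)/def2-SVP in the gas phase and the energies are given in electronic energy, unless something else is named; a barrier is counted from the complex of the two partners. The charges are IAO charges and the bond orders are of Wiberg's kind, in the IAO basis.

Now walk along the path from the reactant end, and keep your eye on C4-C7 and C3-O8. What do you find at the saddle point? 19% into the stretch of the path in which the bonds change, the electronic energy at B3LYP-D3(BJ)/def2-SVP in the gas phase stands at 16.6 kcal/mol above the complex of the two partners; C4-C7 is 2.72 Å long (bond order 0.12), C3-O8 is 1.83 Å long (0.39).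

Where does that place the transition state? The transition state comes at 19% of the stretch of the path in which the bonds change. And how does it stand with the bond changes? Judged by how far the bond changes have come, the transition state is early. Which of the two new bonds has come further at that point? C3-O8 is further along than C4-C7 at the transition state.

How high is the climb, then? The calculation gives a barrier in electronic energy above the complex of the two partners at B3LYP-D3(BJ)/def2-SVP in the gas phase that comes to 16.6 kcal/mol. Beside it stands a barrier in electronic energy above the complex of the two partners at ωB97M-V/def2-TZVP//B3LYP-D3(BJ)/def2-SVP in the gas phase that comes to 20.4 kcal/mol.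

Now go on towards the product, and take up the question of sequence. Do the two bonds change as one? Along the path C3-O8 changes before C4-C7. You can place each bond on the path with one mark apiece. C3-O8 is half changed at 23% of the stretch of the path in which the bonds change, and C4-C7 is half changed at 63% of that stretch. What does the path look like as a whole? The path runs in two stages through a single transition state, with no minimum between them.

There remains the product end of the stretch, where the four atoms of the ring are to be read once again. Look at the same two bonds there. 99% into the stretch of the path in which the bonds change, the electronic energy at B3LYP-D3(BJ)/def2-SVP in the gas phase stands at 15.7 kcal/mol below the complex of the two partners; C4-C7 is 1.68 Å long (bond order 0.83), C3-O8 is 1.37 Å long (1.02).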